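At the reactant end of the path, before any bond has started to change, every ring of the bicycle is still closed. The reaction as drawn is `O=[N+]([O-])c1cccc([C:2]2=[CH:6][C@H:5]3O[C@@H:7]2[CH:4]=[CH:3]3)c1>>O=[N+]([O-])c1cccc([C:2]#[CH:6])c1.o1[cH:5][cH:3][cH:4][cH:7]1`. As drawn, from left to right, this step is a retro-Diels-Alder loss of an alkyne from a 7-oxanorbornadiene to a furan. The reactant is built on a ring of six carbon atoms, which runs C2, C6, C5, C3, C4, C7 and back to C2. C5 and C7 are the bridgeheads. Each carries one hydrogen atom, and a single oxygen atom bridges them, so two five-membered rings also run through that oxygen, one by way of C6 and C2, the other by way of C3 and C4. The two carbon bridges are both unsaturated: C2 is double-bonded to C6, and C3 is double-bonded to C4.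

These two bridges differ in what they carry. C3, C4 and C6 each bear one hydrogen atom. C2 bears the aryl group, a benzene ring with a nitro group meta to the ring carbon attached to C2, and that nitro group is drawn with a positive nitrogen and a negative oxygen. The bridgehead C7 therefore stands next to the alkene carbon with the aryl group, and the bridgehead C5 stands next to the alkene carbon with the hydrogen atom.

Two bonds break, C5-C6 and C7-C2, and no bond forms in this direction. Both broken bonds join a bridgehead to the bridge that bears the aryl group, so that bridge leaves as one unit. C2-C6 becomes the triple bond of the alkyne `[CH:6]#[C:2]c1cccc([N+](=O)[O-])c1`, with the aryl group on C2 and the hydrogen atom on C6. The bridgeheads, C3, C4 and the oxygen atom stay joined as the furan `[cH:4]1[cH:3][cH:5]o[cH:7]1`, in which the oxygen lies between C5 and C7. Within that ring, C5-C3 and C4-C7 gain double-bond character, and C3-C4, the double bond of the reactant, drops to a single bond in the Kekulé drawing. The benzene ring and the nitro group stand on neither list of changing bonds. The path from the bicycle to this pair of molecules passes through one saddle point.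

Counted from the minimum at the reactant end of the path, the energies are electronic, at B3LYP-D3(BJ)/def2-SVP in the gas phase; how far a bond has come is measured by the share made of its change in Wiberg bond order from end to end of the path. The step has a barrier of 34.9 kcal/mol and a reaction energy of +5.4 kcal/mol. The saddle point in numbers: C5-C6 1.93 Å (bond order 0.52) and C7-C2 2.40 Å (bond order 0.28). 59%: so far, on the mean, the two breaking bonds have come at the saddle point; over 90 steps of the class, computed alike, the median is 60%, and the middle eight tenths run from 59% to 62%: this step lies at the lower edge of that span. Halved at the median of their reaction energies, +11.2 kcal/mol, these steps show a median of 60% at the saddle points of the less uphill half and of 61% in the other half: in this class the two halves do not part clearly; this step is of the less uphill half. Three classes computed alike, in the order of their median reaction energies, each with that median and with the median of how far the bonds have come at its saddle points: a 1,3-dipolar cycloaddition of an azomethine ylide to an alkene, 258 steps: -43.0 kcal/mol, 27%; a 1,3-dipolar cycloaddition of a diazo compound to an alkene, 657 steps: -23.3 kcal/mol, 34%; this step's class, 90 steps: +11.2 kcal/mol, 60%. At the more reliable ωB97M-V/def2-TZVP the median reaction energy for the 1,3-dipolar cycloaddition of an azomethine ylide to an alkene would be about -52 kcal/mol in place of -43.0 kcal/mol. At ωB97M-V/def2-TZVP the median reaction energy for the 1,3-dipolar cycloaddition of a diazo compound to an alkene would be about -31 kcal/mol in place of -23.3 kcal/mol.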